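Which bonds have to be made and broken in `C/[CH:8]=[CH:4]/[CH:1]=[CH:7]\[C:9](C(F)(F)F)=[C:3]=O>>C[C@H:8]1[CH:4]=[CH:1][CH:7]=[C:9](C(F)(F)F)[C:3]1=O`?

As drawn, from left to right, this step is a six-electron ring closure of a dienylketene to a cyclohexa-2,4-dienone.

C3-C8 forms, joining two atoms that are apart in the reactant. No connection between atoms is severed. C4-C8 drops to a single bond. C3-C9 drops to a single bond, and C7-C1 drops to a single bond. C1-C4 rises to a double bond, and C9-C7 rises to a double bond.

What sits at the atoms involved? C3 is the central carbon of the ketene unit, doubly bonded to oxygen and to C9, and it carries no hydrogen. C9 bears the trifluoromethyl group. C8 is the open end of the diene and bears one hydrogen and a methyl group. Across the C1-C7 double bond, C4 and C9 are drawn cis.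

What is new in the product? It has a six-membered carbon ring, closed by C3-C8. C3 is now a ring carbonyl carbon, and C8 is a ring stereocentre bearing its hydrogen and methyl group.

Gas phase, electronic energies, barriers from the reactant at its lowest located minimum; the geometries come from B3LYP-D3(BJ)/def2-SVP.

-2.5 kcal/mol: by so much this step's barrier moves from B3LYP/def2-SVP, 11.2 kcal/mol, to B3LYP-D3(BJ)/def2-SVP, 8.7 kcal/mol.

The 115 steps of its class computed alike show -2.0 kcal/mol in the median for that change, eight of ten between -3.6 kcal/mol and -1.0 kcal/mol: this step lies inside that span.

The barrier at B3LYP-D3(BJ)/def2-SVP of a next step computed alike is estimated by its barrier at B3LYP/def2-SVP with the class's median added, give or take 1.6 kcal/mol: it held in eight of ten or more of these steps.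

If nothing is added, this step's barrier at B3LYP/def2-SVP is 2.5 kcal/mol off the one at B3LYP-D3(BJ)/def2-SVP; adding the median gives 9.2 kcal/mol and leaves 0.5 kcal/mol: within the allowance.

This step is one of the 115 steps counted.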